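Start with what the drawing gives you, the groups on and next to the reacting atoms: `C[C:2](O)=[O:4].N[N:8](N)[CH3:9]>>C[C@@:2](O)([O:4][CH3:9])[N:8](N)N`. A class means here the same pattern of bonds that form, break or change their order, between the same elements; its members are steps of two public data sets, computed anew.

What is the molecule on the left? Acetic acid. Its carbonyl carbon, C2, carries a methyl group and a hydroxyl group, and its carbonyl oxygen, O4, is double-bonded to C2 and bears nothing else. And its partner? The centre of that molecule is N8, a nitrogen with three single bonds: two go to amino groups and one goes to the methyl carbon C9. Each molecule brings two reacting atoms, C2 and O4 from the acid, N8 and C9 from the nitrogen compound.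

What has to change? Read the two sides against each other. On the right, C9 is bonded to O4, and N8 is bonded to C2. Two bonds form and one breaks: N8-C2 forms, C9-O4 forms, and C9-N8 breaks. The carbonyl group changes as well: C2-O4 drops to a single bond. What about the remaining groups? The hydroxyl group and the methyl group stay on C2, and both amino groups stay on N8. No hydrogen changes its place in the step as drawn. At the saddle point the reacting atoms C2, O4, C9 and N8 form a ring of four atoms.

What does C2 bear in the product? Four different groups: its methyl group, its hydroxyl group, a new methoxy group made of O4 and C9, and N8 with its two amino groups. The product is drawn with one configuration at C2.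

Electronic energies in the gas phase, barriers from the separated molecules; both levels on geometries from B3LYP-D3(BJ)/def2-SVP. -1.2 kcal/mol: by so much this step's barrier moves from M06-2X/def2-TZVP, 73.2 kcal/mol, to ωB97M-V/def2-TZVP, 72.0 kcal/mol. Over 121 steps of the class, computed alike, that change has a median of -1.0 kcal/mol; its middle eight tenths run from -2.4 kcal/mol to -0.1 kcal/mol: this step lies inside that span. In eight of ten or more of these steps the class's median, added to the barrier at M06-2X/def2-TZVP, gave the barrier at ωB97M-V/def2-TZVP to within 1.4 kcal/mol: on a next step of the class computed alike allow for that much. For this step too the sum came within the allowance: 72.2 kcal/mol, 0.2 kcal/mol from its barrier at ωB97M-V/def2-TZVP; taken as it is, the barrier at M06-2X/def2-TZVP misses that at ωB97M-V/def2-TZVP by 1.2 kcal/mol; this step is one of the 121 steps counted.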